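`C[C@@H:6]([CH:3]=[CH2:7])[O:2][C:9](C(Cl)(Cl)Cl)=[NH:1]`

The ring of six reacting atoms at the saddle point, a chair, runs through N1, C9, O2, C6, C3 and C7 in the reaction `C[C@@H:6]([CH:3]=[CH2:7])[O:2][C:9](C(Cl)(Cl)Cl)=[NH:1]>>C/[CH:6]=[CH:3]\[CH2:7][NH:1][C:9](C(Cl)(Cl)Cl)=[O:2]`. As drawn, from left to right, this step is a [3,3]-sigmatropic rearrangement of an allylic imidate to an amide (the Overman type). The reactant is an imidate. Its C9 bears a trichloromethyl group, a double bond to N1, which carries one hydrogen, and a single bond to O2. O2 links C9 to C6, a stereocentre bearing a methyl group, one hydrogen and the vinyl group of C3 and C7, with C7 as its methylene end. In the step, N1-C7 forms and O2-C6 breaks. C9-O2 rises to a double bond, N1-C9 drops to a single bond, C6-C3 rises to a double bond and C3-C7 drops to a single bond. The product is a trichloroacetamide: N1 now bears C7 and one hydrogen, O2 is a carbonyl oxygen on C9, and C6 is an alkene carbon with its methyl group cis to C7 across the new double bond. The two barriers are taken from the reactant at its lowest located minimum; one level serves throughout, B3LYP-D3(BJ)/def2-SVP in the gas phase, for geometries and harmonic frequencies too; in this class one molecule passes through the saddle point. To the electronic barrier is added the change in zero-point energy, the energy that a molecule's vibrations keep even at absolute zero. The electronic barrier of this step, 31.0 kcal/mol, becomes 29.9 kcal/mol with zero-point energy: the correction amounts to -1.1 kcal/mol. 226 steps of the class are counted: their median correction is -1.2 kcal/mol, and four of five run from -1.7 kcal/mol to -0.9 kcal/mol; this step's correction lies inside that range. Taking 1.2 kcal/mol off the electronic barrier of each of these steps gave the one with zero-point energy to within 0.5 kcal/mol in at least four cases in five: the margin to keep. Here: 29.8 kcal/mol with the median correction, 29.9 kcal/mol by the calculation: 0.1 kcal/mol apart, inside the margin.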